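The ring of atoms in which the bonds change belongs to this reaction: `C1CO[B:8]([CH2:2][CH:9]=[CH2:6])O1.FC(F)(F)[CH:5]=[O:4]>>FC(F)(F)[C@H:5]([CH2:6][CH:9]=[CH2:2])[O:4][B:8]1OCCO1`. At the transition state that ring has six members, B8, C2, C9, C6, C5 and O4, and its shape is a chair.

Take the boron compound as drawn. Boron B8 stands in a five-membered ring with two oxygens and a two-carbon bridge, and its third bond goes to C2, the methylene end of an allyl group. C2 carries C9, and C9 is double-bonded to the terminal methylene C6. The other partner is trifluoroacetaldehyde: C5 carries a hydrogen and the trifluoromethyl group, and it is double-bonded to O4.

Now walk round the product. O4 is bonded to B8, C5 is bonded to C6, and the double bond of the allyl group stands between C9 and C2. So the allyl group has been turned end for end: C2, the carbon that held boron, is now the terminal methylene of the alkene, and C6, the other end, carries the new carbon-carbon bond.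

Two bonds form and one breaks: C6-C5 forms, B8-O4 forms, and C2-B8 breaks. Each of the six bonds of the ring changes in the same step. Outside that ring, the trifluoromethyl group and the two-carbon bridge come through as drawn. C5 ends up with four different groups on it: hydrogen, the trifluoromethyl group, O4 and C6. B8 keeps its five-membered ring and now holds three oxygens.

No structure was relaxed in a solvent: each number there rests on single points at the gas-phase geometries and is set against the gas phase; energies are electronic, at B3LYP-D3(BJ)/def2-SVP, the barrier counted from the complex of the two partners; 0.5 kcal/mol or less counts as about the same. The calculation gives the step a barrier of 8.0 kcal/mol in the gas phase. Acetonitrile lowers the barrier by 0.6 kcal/mol in the conductor-like model and lowers it by 0.3 kcal/mol in SMD: the second counts as about the same as in the gas phase. Toluene lowers the barrier by 0.3 kcal/mol in the conductor-like model and leaves it unchanged to the tenth of a kcal/mol in SMD: both count as about the same as in the gas phase. In the conductor-like model the barrier comes out about the same in acetonitrile and in toluene: 0.3 kcal/mol apart. By charge is meant the IAO charge. The labelled atoms are boron B8, oxygen O4 and the carbons C2, C5, C6 and C9 of the drawn reaction: C6-C5 and B8-O4 form, C2-B8 breaks, C9-C2 rises to a double bond, and C6-C9 and O4-C5 each drop to a single bond. Signs aside, the labelled atoms bear 0.19 e less charge at the transition state than at the reactant end of the path. In every 100 steps computed alike whose labelled atoms bear over 0.10 e less charge, signs aside, at the transition state, acetonitrile in the conductor-like model lowers the barrier in 31, raises it in 33 and leaves it about the same in 36: this step belongs to the 31 with the lower barrier; in SMD acetonitrile leaves this step's barrier about the same.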